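What exactly changes in this step, atom by atom, when I read it from the two drawings?

Good question, and the drawings can answer it, so let us set them side by side: `N#C[C-:6]([N+:8](c1ccccc1)=[CH2:5])[C:9](C1OCCO1)=[O:4]>>N#C[C:6]1=[C:9](C2OCCO2)[O:4][CH2:5][N:8]1c1ccccc1`.

The step drawn here, read from left to right, is a ring closure of an acyl azomethine ylide to a 4-oxazoline.

Start on the left, with the groups at the reacting atoms. The molecule there is neutral overall but carries two formal charges, a plus on N8 and a minus on C6. C5 is a methylene end, doubly bonded to N8. N8 also bears a phenyl group. C6 bears a cyano group. C9 is a ketone carbon, doubly bonded to O4, and it carries a dioxolane ring, attached through the carbon between that ring's two oxygens.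

Now look at the right. The molecule there is a ring compound with no formal charges, and its new ring has five members, one of them oxygen and one nitrogen. Exactly one bond is new: C5-O4 forms, joining the methylene end to the ketone oxygen. No pair of atoms bonded on the left is separated on the right, and what remains to be read is changes of order. N8-C5 drops to a single bond. C9-O4 drops to a single bond as well. C6-C9 rises to a double bond. O4, a ketone oxygen on the left, is a ring ether oxygen on the right, and N8 is a neutral amine nitrogen.

Everything here is at B3LYP-D3(BJ)/def2-SVP in the gas phase, the geometries and harmonic frequencies too; a reaction energy here is the product side's energy less the reactant side's, taken between the reactant and the product, each at its lowest located minimum; in this class one molecule becomes another; the free energies refer to 298.15 K and to ideal gases at 1 atm each; by the entropy term is meant minus the temperature times the step's change of entropy: plus where entropy falls, minus where it rises.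

The electronic reaction energy of this step, -6.8 kcal/mol, becomes -4.9 kcal/mol in free energy: the correction amounts to +1.9 kcal/mol.

The entropy term, taken alone, is +0.9 kcal/mol: the number of molecules does not change, so translation stays and most of rotation too; zero-point energy and thermal enthalpy account for the other +1.0 kcal/mol of the correction.

Class aside, over 17,607 computed steps in which one molecule becomes another, none larger than 26 non-hydrogen atoms, the correction has a median of +0.1 kcal/mol, and four in five lie between -1.6 kcal/mol and +3.1 kcal/mol; for any such step of a class not counted here the rule by the count of molecules lets the electronic reaction energy stand as the estimate; margin 3.0 kcal/mol.

+1.3 kcal/mol is the median correction of 55 counted steps of this one class; four in five of them lie from +0.8 kcal/mol to +1.8 kcal/mol; the step told here stands over that range.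

The class's own rule puts the reaction energy in free energy of a further step of the class at its electronic reaction energy plus 1.3 kcal/mol, margin 0.5 kcal/mol (that range's widest reach from the median: at least four in five of the counted corrections are inside that margin); what the margin covers is the correction's spread, not the error of a reaction energy.

On this step the rule by the count of molecules adds nothing: -6.8 kcal/mol against -4.9 kcal/mol computed, 1.9 kcal/mol apart, inside the count's margin of 3.0 kcal/mol.

Worked with the class's median, -6.8 kcal/mol plus 1.3 kcal/mol comes to -5.5 kcal/mol, which lies 0.6 kcal/mol from the computed -4.9 kcal/mol, outside the class's margin of 0.5 kcal/mol; here the class's rule comes nearer.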